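Two bonds have to be made in `[CH2:7]=[S+:3][O-:4].CO/[CH:1]=[CH:6]/C=O>>CO[C@@H:1]1[CH2:7][S:3][O:4][C@H:6]1C=O`: C7-C1 forms and O4-C6 forms. No bond is drawn as breaking. C7-S3 drops to a single bond, and C1-C6 drops to a single bond. One molecule chains C7, S3 and O4 in that order, with a formal plus charge on S3 and a formal minus charge on O4. The other holds the double bond between C1 and C6. C1 carries the methoxy group and C6 carries the formyl group. C7 ends up joined to C1 and O4 to C6, so a ring closes through S3.

As drawn, from left to right, this step is a 1,3-dipolar cycloaddition of a sulfine (a thiocarbonyl oxide) to an alkene.

Now I fix the geometry. The saddle point and the minima on both sides were optimised at B3LYP-D3(BJ)/def2-SVP in the gas phase. At the saddle point the reacting atoms form a ring of five atoms, and the shape is exo, with the formyl group s-cis to the C1-C6 double bond. Every other level I look at is a single point on those geometries. That leaves me two questions. What does going to each other level do to the barrier? And how high is the barrier at each one? I leave both open until the calculation speaks.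

Unless something else is named, an energy here is an electronic energy at B3LYP-D3(BJ)/def2-SVP in the gas phase, and a barrier is counted from the separated molecules.

I take the shifts before the barriers. I start with the two levels whose names stay close to the geometry's own. Set against B3LYP-D3(BJ)/def2-SVP, B3LYP/def2-SVP//B3LYP-D3(BJ)/def2-SVP raises the barrier, counted from the separated molecules, by 7.9 kcal/mol, both in electronic energy in the gas phase. Next I change the basis set. Set against B3LYP-D3(BJ)/def2-SVP, B3LYP-D3(BJ)/6-31G(d)//B3LYP-D3(BJ)/def2-SVP moves the barrier, counted from the separated molecules, by 0.4 kcal/mol, which counts as about the same, both in electronic energy in the gas phase. Now I switch to the two remaining levels, which share one basis set. Set against B3LYP-D3(BJ)/def2-SVP, ωB97M-V/def2-TZVP//B3LYP-D3(BJ)/def2-SVP raises the barrier, counted from the separated molecules, by 12.8 kcal/mol, both in electronic energy in the gas phase. One level remains. Set against B3LYP-D3(BJ)/def2-SVP, ωB97X-D/def2-TZVP//B3LYP-D3(BJ)/def2-SVP raises the barrier, counted from the separated molecules, by 14.4 kcal/mol, both in electronic energy in the gas phase.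

Those are differences. I still owe the barriers themselves, in the same order of levels, with the geometry's own level at the head. On the geometries optimised at B3LYP-D3(BJ)/def2-SVP, the saddle point's and those of the minima on both sides, the barrier in electronic energy above the separated molecules in the gas phase comes to 11.4 kcal/mol at B3LYP-D3(BJ)/def2-SVP, 19.2 kcal/mol at B3LYP/def2-SVP, 11.7 kcal/mol at B3LYP-D3(BJ)/6-31G(d), 24.2 kcal/mol at ωB97M-V/def2-TZVP and 25.7 kcal/mol at ωB97X-D/def2-TZVP.

Now I turn to the other end of the step. On the product side the ring is closed, with C7-C1 and O4-C6 in place. What is the reaction energy at each level? I begin at the geometry's own level, where the calculation arrives at a -33.4 kcal/mol reaction energy in electronic energy between the separate, relaxed molecules of the two sides at B3LYP-D3(BJ)/def2-SVP in the gas phase. I keep the order of levels, and the next entry is a -25.7 kcal/mol reaction energy in electronic energy between the separate, relaxed molecules of the two sides at B3LYP/def2-SVP//B3LYP-D3(BJ)/def2-SVP in the gas phase. Then I read a -32.9 kcal/mol reaction energy in electronic energy between the separate, relaxed molecules of the two sides at B3LYP-D3(BJ)/6-31G(d)//B3LYP-D3(BJ)/def2-SVP in the gas phase. Of the two remaining levels, one brings a -25.4 kcal/mol reaction energy in electronic energy between the separate, relaxed molecules of the two sides at ωB97M-V/def2-TZVP//B3LYP-D3(BJ)/def2-SVP in the gas phase. I close with a -20.5 kcal/mol reaction energy in electronic energy between the separate, relaxed molecules of the two sides at ωB97X-D/def2-TZVP//B3LYP-D3(BJ)/def2-SVP in the gas phase.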